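Let us begin with what the forecaster had in front of it: the two structures, the bonds that change, the level, the medium and the question asked. What it could not see was any number from the calculation. So we put the drawing up and read it together from left to right. The reaction on the board is `C[C:7](C)=[S+:1][O-:2].COC(=O)[C:6](SC)=[CH2:3]>>COC(=O)[C@@:6]1(SC)[O:2][S:1][C:7](C)(C)[CH2:3]1`. As drawn, from left to right, this step is a 1,3-dipolar cycloaddition of a sulfine (a thiocarbonyl oxide) to an alkene. Partner A is `C[C:7](C)=[S+:1][O-:2]`, which bears S1, O2 and C7, and partner B is `[CH2:3]=[C:6](SC)C(=O)OC`, which bears C3 and C6.

Take partner A. C7 carries two methyl groups and a double bond to S1, and S1 carries O2, with the formal positive charge on S1 and the formal negative charge on O2. Now partner B. C3 is a methylene end with a double bond to C6, and C6 carries the ester group and the methylthio group. On the right of the arrow we see a ring of five atoms, running from C6 through O2, S1 and C7 to C3 and back to C6. Two bonds form, C7-C3 and O2-C6, and C7-S1 and C3-C6 each drop to a single bond.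

What would somebody make of these drawings with nothing else to go on? The forecaster reasoned that C7 would be the nucleophilic end of the dipole. It reasoned that the ester group at C6 would pull density away from C3 and make C3 the electrophilic end of the alkene. The forecaster expected C7-C3 to lead strongly at the transition state. The forecaster expected O2-C6 to lag and still be long, with a weakly nucleophilic oxygen reaching for a carbon that bears both the ester group and the methylthio group. The forecaster pictured a transition state with one bond well developed and the other barely started. It judged from the pyramidalization at C3 and C7 that the transition state would be central. The forecaster argued that a reactive dipole and a good acceptor should come together easily.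

Let us leave that side of the board and go to the optimised structure, one new bond at a time. We take the carbon-carbon bond. The transition state has C7-C3 measuring 2.06 Å at the transition state. The forecast of 2.20 Å for C7-C3 is 0.14 Å longer than the calculated value and counts as a hit. Beside it we write C7-C3 measuring 1.55 Å at the product end of the path.

We move across the ring to the carbon-oxygen bond. In the optimised geometry we find O2-C6 measuring 2.60 Å at the transition state. The forecast of 2.55 Å for O2-C6 is 0.05 Å shorter than the calculated value and counts as a hit. Beside it goes O2-C6 measuring 1.42 Å at the product end of the path.

For a common scale we turn to bond orders. By bond order is meant the Wiberg bond order in the IAO basis, by charge the IAO charge, at B3LYP-D3(BJ)/def2-SVP. For the forming bonds the calculation has C7-C3 with a bond order of 0.47 at the transition state and O2-C6 with a bond order of 0.14. Inside the partners we see C7-S1 with a bond order of 1.21, C3-C6 with a bond order of 1.42 and S1-O2 with a bond order of 1.17. C7-C3 has covered 48% of the way to its product bond order, and O2-C6 has covered 15% of the way to its product bond order. The two forming bonds have made 31% of their change in bond order on average. So where on the path do we stand? The blind forecast that the transition state would be central does not hold: this is an early transition state.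

Let us look at how charge moves between the two molecules. Partner A has taken up 0.03 e of charge at the transition state, and partner B has given up 0.03 e of charge at the transition state. Within partner A the calculation has a charge of -0.82 e on O2 at the reactant end of the path and a charge of -0.76 e on O2 at the transition state. The other end of partner A shows a charge of -0.17 e on C7 at the reactant end of the path and a charge of -0.10 e on C7 at the transition state.

Only now do we need energies. Barriers are counted from the complex of the two partners; unless something else is named they are given in electronic energy, in the gas phase, at ωB97M-V/def2-TZVP//B3LYP-D3(BJ)/def2-SVP. What does it take to bend the two molecules into this arrangement? The electronic distortion energy of partner A at B3LYP-D3(BJ)/def2-SVP in the gas phase, 17.2 kcal/mol, is larger than that of partner B, 8.8 kcal/mol. Against that cost stands an electronic interaction energy of -26.0 kcal/mol between the two distorted partners at the transition state at B3LYP-D3(BJ)/def2-SVP in the gas phase. For the step from one end to the other we write a reaction energy of -24.1 kcal/mol in electronic energy between the minima at the two ends of the path at ωB97M-V/def2-TZVP//B3LYP-D3(BJ)/def2-SVP in the gas phase. That brings us to the height of the pass. The calculation arrives at a barrier in electronic energy above the complex of the two partners at ωB97M-V/def2-TZVP//B3LYP-D3(BJ)/def2-SVP in the gas phase that comes to 21.0 kcal/mol. The blind forecast of 14.0 kcal/mol for the barrier in electronic energy above the complex of the two partners at ωB97M-V/def2-TZVP//B3LYP-D3(BJ)/def2-SVP in the gas phase lies 7.0 kcal/mol under the calculated value. This step's numbers are for its endo transition state.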